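`COC(OC)[C@:6]12[CH:2]=[CH:8][C@H:1]([CH:10]=[CH:4]1)[CH2:9][CH2:5]2`

C6 and C1 are the two bridgeheads of `COC(OC)[C@:6]12[CH:2]=[CH:8][C@H:1]([CH:10]=[CH:4]1)[CH2:9][CH2:5]2`. C6 carries a dimethoxymethyl group, whose central carbon bears two methoxy groups and a hydrogen, and C1 carries a hydrogen. The bridge between them on the saturated side is made of two methylene carbons, C5 on C6 and C9 on C1. The other two bridges hold the double bonds C2-C8 and C10-C4.

What does the step look like as a whole? The reaction as drawn is `COC(OC)[C@:6]12[CH:2]=[CH:8][C@H:1]([CH:10]=[CH:4]1)[CH2:9][CH2:5]2>>COC(OC)[c:6]1[cH:2][cH:8][cH:1][cH:10][cH:4]1.[CH2:9]=[CH2:5]`.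

The step drawn here, read from left to right, is a retro-Diels-Alder loss of an alkene from a bicyclooctadiene to an arene.

Which molecules stand on the product side? `COC(OC)[c:6]1[cH:2][cH:8][cH:1][cH:10][cH:4]1` is a benzene ring with the dimethoxymethyl group on C6, and `[CH2:9]=[CH2:5]` is ethene, built from C9 and C5.

Which bonds are gone? Two bonds break, C6-C5 and C1-C9. C6 then has three carbon neighbours where the reactant has four, and C1 has two where the reactant has three.

What is new on the product side? C9-C5 rises to a double bond. C6-C2, C6-C4, C8-C1 and C1-C10, drawn single in the reactant, gain double-bond character, and C2-C8 and C10-C4, drawn double there, become bonds of the benzene ring.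

All energies are electronic energies in the gas phase; reaction energies are differences between the separate, relaxed molecules of the two sides; the geometries come from B3LYP-D3(BJ)/def2-SVP and stay the same at both levels. This step's reaction energy is -3.6 kcal/mol at B3LYP-D3(BJ)/def2-SVP and -10.0 kcal/mol at B3LYP-D3(BJ)/def2-TZVP: a shift of -6.4 kcal/mol. For this class (149 counted steps), the shift has its median at -6.1 kcal/mol; -6.6 kcal/mol to -5.8 kcal/mol holds eight of ten; this step is among those counted and lies inside that span. As to a further step of the class, the class's rule gives that step's reaction energy at B3LYP-D3(BJ)/def2-TZVP as the one at B3LYP-D3(BJ)/def2-SVP less 6.1 kcal/mol; 0.5 kcal/mol is the margin, as far as that span reaches from the median; what the margin covers is the shift's spread among the counted steps, not the error of either level. For this step the rule yields -3.6 kcal/mol less 6.1 kcal/mol, that is -9.7 kcal/mol; the calculation at B3LYP-D3(BJ)/def2-TZVP has -10.0 kcal/mol, 0.3 kcal/mol away, inside the margin. This step's reaction energy is better taken from ωB97M-V/def2-TZVP, which on the same geometries gives +0.9 kcal/mol.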